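How high is the barrier for this shift of a carbon group from oxygen to sulfur, and how much does the number depend on the level of theory?

Start with the ring of atoms in which the bonds change, and read it from the reaction as drawn: `COc1ccc([C:3]#[C:6][CH2:7][O:1][S@:5](C)=O)cc1>>COc1ccc([C:3](=[C:6]=[CH2:7])[S@@:5](C)(=O)=[O:1])cc1`. At the saddle point the reacting atoms C3, C6, C7, O1 and S5 form a ring of five atoms.

In the reactant, C3 and C6 are the two ends of the triple bond, and the methoxyphenyl group stands on C3. C7 is joined to C6 and to O1, and O1 is joined to S5, which also carries a methyl group and another oxygen. The drawing asks for two changes in the sigma framework: C3-S5 forms and C7-O1 breaks. C6-C7 rises to a double bond, O1-S5 rises to a double bond, and C3-C6 goes from a triple to a double bond.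

The step drawn here, read from left to right, is a [2,3] rearrangement of a propargyl sulfinate to an allenyl sulfone.

The saddle point and the minima on both sides were optimised at B3LYP-D3(BJ)/def2-SVP, and every other level here is a single point on those geometries. That leaves three plain questions. How high is the barrier at the level of the geometries? What do the other levels give for this saddle point? And how large is the shift at each of them?

Before any number, one convention: unless something else is named, an energy here is an electronic energy at B3LYP-D3(BJ)/def2-SVP in the gas phase, and a barrier is counted from the reactant at its lowest located minimum. For the level of the geometries, the calculation arrives at a 34.4 kcal/mol barrier in electronic energy above the reactant at its lowest located minimum at B3LYP-D3(BJ)/def2-SVP in the gas phase.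

Now the single points, one basis set after another and then the other functional. The saddle point stands at a 40.9 kcal/mol barrier in electronic energy above the reactant at its lowest located minimum at M06-2X/6-31G(d)//B3LYP-D3(BJ)/def2-SVP in the gas phase. The next entry is a 40.5 kcal/mol barrier in electronic energy above the reactant at its lowest located minimum at M06-2X/6-311+G(d,p)//B3LYP-D3(BJ)/def2-SVP in the gas phase. With the triple-zeta basis set the barrier comes out as a 37.5 kcal/mol barrier in electronic energy above the reactant at its lowest located minimum at M06-2X/def2-TZVP//B3LYP-D3(BJ)/def2-SVP in the gas phase. The remaining single point gives a 29.5 kcal/mol barrier in electronic energy above the reactant at its lowest located minimum at PBE0-D3(BJ)/def2-TZVP//B3LYP-D3(BJ)/def2-SVP in the gas phase.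

What separates the allenyl sulfone from the propargyl sulfinate? The level of the geometries gives a reaction energy in electronic energy between the separate, relaxed molecules of the two sides at B3LYP-D3(BJ)/def2-SVP in the gas phase that comes to 1.8 kcal/mol. The single points, in the same order, begin with a reaction energy in electronic energy between the separate, relaxed molecules of the two sides at M06-2X/6-31G(d)//B3LYP-D3(BJ)/def2-SVP in the gas phase that comes to 1.2 kcal/mol. Next stands a reaction energy in electronic energy between the separate, relaxed molecules of the two sides at M06-2X/6-311+G(d,p)//B3LYP-D3(BJ)/def2-SVP in the gas phase that comes to 2.7 kcal/mol. The triple-zeta basis set brings a reaction energy in electronic energy between the separate, relaxed molecules of the two sides at M06-2X/def2-TZVP//B3LYP-D3(BJ)/def2-SVP in the gas phase that comes to -7.2 kcal/mol. The remaining single point brings a reaction energy in electronic energy between the separate, relaxed molecules of the two sides at PBE0-D3(BJ)/def2-TZVP//B3LYP-D3(BJ)/def2-SVP in the gas phase that comes to -14.4 kcal/mol.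

That leaves the shifts of the barrier, taken level by level in the same order. For the opening single point, going from B3LYP-D3(BJ)/def2-SVP to M06-2X/6-31G(d)//B3LYP-D3(BJ)/def2-SVP, in electronic energy in the gas phase, raises the barrier, counted from the reactant at its lowest located minimum, by 6.5 kcal/mol. For the next one, going from B3LYP-D3(BJ)/def2-SVP to M06-2X/6-311+G(d,p)//B3LYP-D3(BJ)/def2-SVP, in electronic energy in the gas phase, raises the barrier, counted from the reactant at its lowest located minimum, by 6.1 kcal/mol. With the triple-zeta basis set, going from B3LYP-D3(BJ)/def2-SVP to M06-2X/def2-TZVP//B3LYP-D3(BJ)/def2-SVP, in electronic energy in the gas phase, raises the barrier, counted from the reactant at its lowest located minimum, by 3.1 kcal/mol. For the remaining single point, going from B3LYP-D3(BJ)/def2-SVP to PBE0-D3(BJ)/def2-TZVP//B3LYP-D3(BJ)/def2-SVP, in electronic energy in the gas phase, lowers the barrier, counted from the reactant at its lowest located minimum, by 4.9 kcal/mol.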